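The labels in `[H]/[N:8]=[CH:1]/[CH:7]1C[CH:9]1[NH:3]C>>C/[N:3]=[CH:9]\C/[CH:7]=[CH:1]\[NH2:8]` name the bonds that have to be made and broken. A hydrogen-nitrogen bond forms, a carbon-carbon bond breaks, a hydrogen-nitrogen bond breaks, a carbon-carbon single bond becomes a double bond, a carbon-nitrogen single bond becomes a double bond and a carbon-nitrogen double bond becomes a single bond: this step and the other members of its class, steps that start from one molecule, taken from a public data set and computed anew, share this pattern of bonds. Of a structure only the changing bonds, and which of them have an atom in common, decide on membership; 10 non-hydrogen atoms is the largest member's size.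

The reactant `[H]/[N:8]=[CH:1]/[CH:7]1C[CH:9]1[NH:3]C` is a cyclopropane whose three ring atoms are C7, C9 and an unlabelled methylene carbon. C7 bears one hydrogen and the imine carbon C1. C1 bears one hydrogen and is double-bonded to N8, which carries one hydrogen of its own. C9 bears one hydrogen and the secondary amine nitrogen N3, which carries a methyl group and H3. The imine and the amine stand on adjacent ring carbons, and the ring bond between those carbons, C9-C7, is the carbon-carbon bond that breaks, opening the ring. N3-H3 breaks and N8-H3 forms, carrying H3 from N3 to N8. C9-N3 rises to a double bond, C1-C7 rises to a double bond, and N8-C1 drops to a single bond. At the saddle point the reacting atoms N8, C1, C7, C9, N3 and H3 form a ring of six atoms. The product `C/[N:3]=[CH:9]\C/[CH:7]=[CH:1]\[NH2:8]` is an open chain: N3 now bears only its methyl group and C9, and N8 bears two hydrogens.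

The geometries come from B3LYP-D3(BJ)/def2-SVP; the barriers, electronic energies in the gas phase, count from the minimum at the reactant end of the path. The barrier of this step: 22.1 kcal/mol at B3LYP-D3(BJ)/def2-SVP; 28.3 kcal/mol at ωB97M-V/def2-TZVP; the move, +6.2 kcal/mol. The 46 steps of its class computed alike show +7.7 kcal/mol in the median for that change, eight of ten between +5.1 kcal/mol and +9.6 kcal/mol: this step lies inside that span. Take the barrier at B3LYP-D3(BJ)/def2-SVP of a next step computed alike and add the median of its class; the barrier at ωB97M-V/def2-TZVP should lie within 2.6 kcal/mol of that: in the class itself that held for eight of ten or more of the steps. If nothing is added, this step's barrier at B3LYP-D3(BJ)/def2-SVP is 6.2 kcal/mol off the one at ωB97M-V/def2-TZVP; the sum with the median, 29.8 kcal/mol, is 1.5 kcal/mol off, within the allowance. This step belongs to the 46 steps counted.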